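Which bonds have to be made and broken in `CCC[C:7]1=[C:4](C)[CH2:9][S:8](=O)(=O)[CH2:5]1>>CCC[C:7]([C:4](C)=[CH2:9])=[CH2:5].O=[S:8]=O`? C9-S8 and C5-S8 break, and these are the two bonds that hold the sulfur in the ring. C9-C4 and C7-C5, single as drawn, each rise to a double bond. C4-C7, the double bond of the ring, drops to a single bond. No pair of atoms that stands apart in the reactant ends up bonded, so the rest of the change is a change of bond order.

What does the starting ring look like? The reactant `CCC[C:7]1=[C:4](C)[CH2:9][S:8](=O)(=O)[CH2:5]1` is a five-membered ring of four carbons and one sulfur. S8 carries two oxygens and is bonded to the methylene carbons C5 and C9. C7 bears the propyl chain, C4 bears the methyl group, and these two carbons are joined by the ring double bond. Going round, the ring runs C7, C4, C9, S8, C5 and back to C7.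

What becomes of the sulfur? S8 keeps both of its oxygens and leaves as `O=S=O`, with no bond to carbon.

What is left of the carbon frame? The four ring carbons open into the chain C5, C7, C4, C9 of `CCC[C:7]([C:4](C)=[CH2:9])=[CH2:5]`. C5 and C9 are now methylene ends, C5 doubly bonded to C7 and C9 doubly bonded to C4. The single bond C4-C7 links the two double bonds, and the product is a diene. The propyl chain stays on C7 and the methyl group stays on C4.

How many molecules take part? One reactant gives two products. Both sulfur bonds break in the same step, and one saddle point lies between the reactant and the two products.

No structure was relaxed in a solvent: each number there rests on single points at the gas-phase geometries and is set against the gas phase; energies are electronic, at B3LYP-D3(BJ)/def2-SVP, the barrier counted from the minimum at the reactant end of the path; 0.5 kcal/mol or less counts as about the same.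

For the loss of the sulfur unit the calculation finds a barrier of 20.9 kcal/mol in the gas phase.

For acetonitrile, the conductor-like model raises the barrier by 1.8 kcal/mol; SMD raises it by 2.1 kcal/mol.

For toluene, the conductor-like model raises the barrier by 1.1 kcal/mol; SMD raises it by 1.3 kcal/mol.

Of the two solvents in the conductor-like model, acetonitrile gives the higher barrier, by 0.7 kcal/mol.

Charges are IAO charges.

The labelled atoms are the ring atoms as drawn, C4, C5, C7, C9 and S8, and at them C9-S8 and C5-S8 break, C9-C4 and C7-C5 rise to a double bond, and C4-C7 drops to a single bond.

The labelled atoms bear 0.63 e less charge, whatever its sign, at the transition state than at the reactant end of the path.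

Of every 100 steps computed alike whose labelled atoms bear over 0.10 e less charge, signs aside, at the transition state, acetonitrile in the conductor-like model lowers the barrier in 31, leaves it about the same in 36 and raises it in 33: this step is one of the 33 with the higher barrier; in SMD acetonitrile raises this step's barrier. B3LYP-D3(BJ)/def2-SVP puts this step's gas-phase barrier too low: on the same geometries ωB97M-V/def2-TZVP gives 35.5 kcal/mol.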